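I start with what is drawn: `COC(=O)CC[S:5]C.C=CC[CH2:3][Br:1]>>C=CC[CH2:3][S@+:5](C)CCC(=O)OC.[Br-:1]`. On the left, S5 carries a methyl group and a chain of two methylene groups that ends in the ester group. C3 is a methylene carbon that bears Br1. A single methylene stands between C3 and the carbon-carbon double bond. On the right, S5 has a positive charge and three carbon neighbours, and Br1 is a free anion with a negative charge. So S5-C3 forms and C3-Br1 breaks. I commit to those two bond changes and to nothing else.

As drawn, from left to right, this step is a bimolecular alkylation of a sulfide by an alkyl halide to a sulfonium salt.

How hard should that be from the structures alone? I take the forecaster's reasoning here. The forecaster reasoned that the ester group was too remote to change the electron density at sulfur much. It expected an ordinary dialkyl sulfide and a moderately good nucleophile. The forecaster argued that the double bond stood too far out to stabilize charge at C3. It expected C3 to act like an unactivated primary bromide. A backside approach there should be easy. The forecaster thought the surrounding medium would stabilize the charge separation somewhat. It expected a slow but clean step, and it guessed a value for the barrier from these points.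

The forecaster then turned to the products. It reasoned that both ions would be well solvated. It thought a strong carbon-sulfur bond against a weaker carbon-bromine bond would help. It guessed a downhill electronic energy for the reaction.

I need an energy now. The level is ωB97M-V/def2-TZVP//B3LYP-D3(BJ)/ma-def2-SVP (with p functions on hydrogen) in a conductor-like polarizable continuum model of acetonitrile and the energies are given in electronic energy, unless something else is named; a barrier is counted from the separated molecules; the geometries were optimised in that medium too.

The height comes first. The calculation gives a barrier of 17.6 kcal/mol in electronic energy above the separated molecules at ωB97M-V/def2-TZVP//B3LYP-D3(BJ)/ma-def2-SVP (with p functions on hydrogen) in a conductor-like polarizable continuum model of acetonitrile.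

The blind forecast of 22.0 kcal/mol for the barrier in electronic energy above the separated molecules at ωB97M-V/def2-TZVP//B3LYP-D3(BJ)/ma-def2-SVP (with p functions on hydrogen) in a conductor-like polarizable continuum model of acetonitrile lies 4.4 kcal/mol over the calculated value.

I write that height down and ask where the count starts. Two partners offer two zeros: the molecules apart, and the complex they form. I have used the first zero. Now I take the second. From the complex, the saddle point stands at a barrier of 20.1 kcal/mol in electronic energy above the complex of the two partners at ωB97M-V/def2-TZVP//B3LYP-D3(BJ)/ma-def2-SVP (with p functions on hydrogen) in a conductor-like polarizable continuum model of acetonitrile. I keep both numbers, each with its own zero.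

Next I hold the geometries fixed and change only the method. The barrier in electronic energy above the separated molecules in a conductor-like polarizable continuum model of acetonitrile, always with the saddle point and the minima on both sides as optimised at B3LYP-D3(BJ)/ma-def2-SVP (with p functions on hydrogen), comes to 10.7 kcal/mol at B3LYP-D3(BJ)/ma-def2-SVP (with p functions on hydrogen), 11.5 kcal/mol at B3LYP-D3(BJ)/def2-TZVP, 17.9 kcal/mol at M06-2X/def2-TZVP and 17.6 kcal/mol at ωB97M-V/def2-TZVP. I note all four and pick none.

Where does the step lead? I go to the end of the path.

The step ends with a reaction energy in electronic energy between the minima at the two ends of the path at ωB97M-V/def2-TZVP//B3LYP-D3(BJ)/ma-def2-SVP (with p functions on hydrogen) in a conductor-like polarizable continuum model of acetonitrile that comes to -10.6 kcal/mol.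

I also get a reaction energy in electronic energy between the minima at the two ends of the path at B3LYP-D3(BJ)/ma-def2-SVP (with p functions on hydrogen) in a conductor-like polarizable continuum model of acetonitrile that comes to -11.1 kcal/mol.

Last comes a reaction energy in electronic energy between the separate, relaxed molecules of the two sides at ωB97M-V/def2-TZVP//B3LYP-D3(BJ)/ma-def2-SVP (with p functions on hydrogen) in a conductor-like polarizable continuum model of acetonitrile that comes to -7.1 kcal/mol.

The blind forecast of -3.0 kcal/mol for the reaction energy in electronic energy between the separate, relaxed molecules of the two sides at ωB97M-V/def2-TZVP//B3LYP-D3(BJ)/ma-def2-SVP (with p functions on hydrogen) in a conductor-like polarizable continuum model of acetonitrile lies 4.1 kcal/mol over the calculated value.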